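Look at the step as drawn: `CCOC(=O)[C:6]1=[CH:3][S:1][C@@H:2]1C>>CCOC(=O)/[C:6]([CH:3]=[S:1])=[CH:2]\C`. What sits on the atoms that react? The reactant holds a ring of four members: S1, C2, C6 and C3. C2 is a saturated stereocentre carrying a methyl group and one hydrogen, and it is bonded to S1 and to C6. C6 carries the ethyl ester group through its carbonyl carbon and stands double-bonded to C3. C3 carries one hydrogen and is joined to S1, and S1 has only its two ring bonds.

As drawn, from left to right, this step is a four-electron ring opening of a 2H-thiete.

Which bond breaks? S1-C2 breaks, and the ring is open. What happens to the other ring bonds? S1-C3 rises to a double bond. C3-C6 drops to a single bond. C6-C2 rises to a double bond. What does the product have that is new? S1 is now a terminal sulfur, bonded to C3 alone, and C3 is a thiocarbonyl carbon that keeps its hydrogen. C2 is now an alkene carbon, no longer a stereocentre, and it bears the methyl group and its hydrogen.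

In the steps of this class one molecule passes through the saddle point; either barrier is a height above the reactant at its lowest located minimum; energies, harmonic frequencies and geometries are from B3LYP-D3(BJ)/def2-SVP, the gas ideal, 1 atm, 298.15 K. A free energy of activation holds more than the electronic barrier: the changes in zero-point energy and thermal enthalpy, and the entropy change times minus the temperature. For this step the calculation gives 20.2 kcal/mol in electronic energy and 18.5 kcal/mol in free energy: its correction is -1.7 kcal/mol. The entropy term alone comes to -0.3 kcal/mol: a single molecule keeps its translation and nearly all its rotation on the way to the saddle point. 106 steps counted for the class: a median correction of -1.2 kcal/mol, four in five between -1.9 kcal/mol and -0.5 kcal/mol; this step's correction lies inside that range. Expect a further step's barrier in free energy to be its electronic barrier less 1.2 kcal/mol, with a margin of 0.7 kcal/mol, as in at least four of five counted steps of the class. What the median correction gives here, 19.0 kcal/mol, misses the computed 18.5 kcal/mol by 0.5 kcal/mol: inside the margin.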